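The forecaster could see the two drawn reactants, the drawn product, the list of bonds that change and the question put to it; it could see no energy, no length and no bond order from the calculation. The step joins `[CH2:9]=[O:8]` and `O=[C:2]=[N:6][OH:1]` to give `O=[C:2]([OH:1])[N:6]1[CH2:9][O:8]1`, and partner A is `O=[C:2]=[N:6][OH:1]`, which bears O1, C2 and N6, and partner B is `[CH2:9]=[O:8]`, which bears O8 and C9. Read off the drawings, four bonds are at stake. The hydroxyl oxygen leaves nitrogen, so N6-O1 breaks, and it ends on the neighbouring carbon, so C2-O1 forms. The nitrogen then carries both atoms of the carbonyl group in a three-membered ring: C9-N6 forms and N6-O8 forms.

From these drawings the forecaster reasoned that a hydroxyl shift from nitrogen to the adjacent carbon should be costly in itself, because the migrating oxygen would have to bridge the two atoms while its old bond is stretched. It reasoned further that the ring closure of a nitrene-like nitrogen onto a carbonyl group would receive no electrostatic help, so that the coupled process should cost above what a polar addition in separate steps would. For the geometry, the forecaster expected the old bond from nitrogen to the hydroxyl oxygen to be stretched but still partly held. The forecaster thought that nitrogen would engage the carbonyl carbon first, and it expected the contact to the carbonyl oxygen to remain long. With one bond partly gone and the new ones still long, the saddle point was expected to lie centrally between the two ends of the path.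

Turning to the calculation, the geometry comes first. The saddle point shows lengths of 1.46 Å for C2-O1 and 2.11 Å for C9-N6 and 2.16 Å for N6-O8 and 1.92 Å for N6-O1 at the transition state, and its character as a saddle point rests on a single imaginary frequency of 380i cm-1. For reference, the calculation gives an N6-O1 distance of 1.40 Å at the reactant end of the path, and the ring bond to oxygen ends at an N6-O8 distance of 1.48 Å at the product end of the path. On how the changes are distributed, a convention is needed: charges are IAO charges and bond orders are Wiberg bond orders in the IAO basis, at B3LYP-D3(BJ)/def2-SVP. With that in hand, N6-O1 stands at 58% of its change in bond order at the transition state, while N6-O8 stands at 25% of its change in bond order. Over the whole set, the four forming and breaking bonds have made 43% of their change in bond order on average. As for the course of the path, along the path the bonds change in one stage.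

For the energies, the level is ωB97M-V/def2-TZVP//B3LYP-D3(BJ)/def2-SVP in the gas phase and the energies are given in electronic energy, unless something else is named; a barrier is counted from the complex of the two partners. The calculation gives a barrier of 35.5 kcal/mol in electronic energy above the complex of the two partners at ωB97M-V/def2-TZVP//B3LYP-D3(BJ)/def2-SVP in the gas phase. The same path ends with a reaction energy of -17.0 kcal/mol in electronic energy between the minima at the two ends of the path at ωB97M-V/def2-TZVP//B3LYP-D3(BJ)/def2-SVP in the gas phase. A decomposition of the climb is also available: the 37.9 kcal/mol of electronic energy to distort partner A, the 1.0 kcal/mol of electronic energy to distort partner B and the electronic interaction energy of -5.4 kcal/mol between them add up to the barrier of 33.5 kcal/mol in electronic energy above the separated molecules at B3LYP-D3(BJ)/def2-SVP in the gas phase.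

The verdicts can now be taken item by item. On the height of the climb, the blind forecast of 48.0 kcal/mol for the barrier in electronic energy above the complex of the two partners at ωB97M-V/def2-TZVP//B3LYP-D3(BJ)/def2-SVP in the gas phase came out 12.5 kcal/mol too high. On the bond from nitrogen to the hydroxyl oxygen, the blind forecast of 1.85 Å for N6-O1 at the transition state came out 0.07 Å too short, which counts as a hit. On the ring bond to the carbonyl oxygen, the forecast of 1.95 Å for N6-O8 came out 0.21 Å too short. On the place of the saddle point along the path, the blind forecast that the transition state would be central holds: the saddle point is central.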